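The bonds that have to be made and broken carry their atom labels in the reaction as drawn: `CC(C)[C@:4](C)([CH3:3])[Se@@:5](C)=[O:1]>>CC(C)[C:4](C)=[CH2:3].C[Se:5][OH:1]`. As drawn, from left to right, this step is a selenoxide syn elimination.

H3-O1 forms. H3-C3 breaks, and C4-Se5 breaks. C3-C4 is a single bond in the reactant and rises to a double bond, and Se5-O1 drops from a double bond to a single bond; each counts as neither made nor broken. The step therefore has one bond formed, two bonds broken and two bonds changed in order, and all of these lie among four named heavy atoms and one named hydrogen.

The reactant, `CC(C)C(C)(C)[Se@@](C)=O`, has selenium as its central reacting atom. Se5 bears three groups: a methyl group, the doubly bonded oxygen O1, and the carbon C4. No atom in the drawing has a formal charge, and O1, the one oxygen of the molecule, bears no hydrogen. C4 carries no hydrogen either. Its four neighbours are Se5, an isopropyl group and two methyl groups, and the labels mark one of those two methyl carbons as C3. H3 is one of the three hydrogens on C3. The unlabelled methyl group on C4 and the isopropyl group also carry hydrogens, and none of those hydrogens changes its bonds in the step as drawn. The atom that receives H3 is O1, and the carbon that gives it up is C3, a direct neighbour of C4, the carbon that is bonded to Se5.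

The two products are the alkene `[CH2:3]=[C:4](C)C(C)C` and the selenium compound `C[Se:5][OH:1]`. What is new in them is the double bond between C3 and C4 and the bond between O1 and H3. C3 is now a methylene end, C4 bears the isopropyl group and the remaining methyl group, and Se5 holds its methyl group and a hydroxyl oxygen.

B3LYP-D3(BJ)/def2-SVP for energies, geometries and harmonic frequencies alike, an ideal gas at 298.15 K and 1 atm; in this class one molecule passes through the saddle point, and barriers count from the reactant at its lowest located minimum. A Gibbs free energy of activation adds to the electronic barrier the changes in zero-point energy, thermal enthalpy and, times minus the temperature, entropy. In electronic energy 16.4 kcal/mol, in free energy 13.1 kcal/mol: this reaction's correction comes to -3.3 kcal/mol. 69 reactions counted for the class: a median correction of -3.6 kcal/mol, four in five between -4.3 kcal/mol and -3.0 kcal/mol; here it lies inside that range. Taking 3.6 kcal/mol off the electronic barrier of each of these reactions gave the one in free energy to within 0.7 kcal/mol in at least four cases in five: the margin to keep. What the median correction gives here, 12.8 kcal/mol, misses the computed 13.1 kcal/mol by 0.3 kcal/mol: inside the margin. This step's electronic barrier is better taken from ωB97M-V/def2-TZVP, which on the same geometries gives 24.4 kcal/mol.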